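What actually sits on the reacting atoms? Take the drawing first: `C=C/[CH:8]=[N+:7](\C)[CH2-:2].CO[CH:1]=[CH2:3]>>C=C[C@H:8]1[N:7](C)[CH2:2][CH2:3][C@H:1]1OC`. As drawn, from left to right, this step is a 1,3-dipolar cycloaddition of an azomethine ylide to an alkene. Partner A is `C=C/[CH:8]=[N+:7](/[CH2-:2])C`, which bears C2, N7 and C8, and partner B is `[CH2:3]=[CH:1]OC`, which bears C1 and C3. C8 carries a vinyl group, and C2 is a bare methylene end. N7 stands between them and bears a methyl group. C1 carries the methoxy group, and C3 is a bare methylene end. The new bonds are C8-C1 and C2-C3, and the drawn product has a ring of five atoms. C8-N7 drops to a single bond, and C1-C3 drops to a single bond.

Any claim about how far a bond has come needs its terms fixed: bond orders are Wiberg bond orders in the IAO basis and charges are IAO charges, at B3LYP-D3(BJ)/def2-SVP.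

What might one foresee from the drawing alone? The forecaster reasoned that C2 would be the nucleophilic end of the ylide. It reasoned, mistakenly, that the oxygen would push density onto C1 and leave C3 the electron-poor end, whereas in an enol ether the oxygen makes the far carbon, C3, the electron-rich end. From that mistaken premise it concluded that C2 should reach for C3 first. It reasoned that a group on each of C8 and C1 would hold that contact back. The forecaster expected C2-C3 to be the further along of the two at the transition state, with C8-C1 the longer contact. For the barrier, the forecaster reasoned that the ylide would prefer an electron-poor alkene. It judged partner B a poor match. It thought that conjugation of C8 with the vinyl group would raise the cost of localizing bonds at C8. It reasoned that the ylide's own reactivity would still keep the barrier in check.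

Is there a true saddle point to examine? The calculation finds a single imaginary frequency of 389i cm-1. How long are the forming bonds there? The optimised structure has lengths of 2.53 Å for C8-C1 and 2.26 Å for C2-C3 at the transition state. The forecast of 2.50 Å for C8-C1 proved 0.03 Å too short, which counts as a hit. The forecast of 2.20 Å for C2-C3 proved 0.06 Å too short, which counts as a hit.

Length alone leaves open how much bonding exists. The forming contacts carry a bond order of 0.24 for C8-C1 and a bond order of 0.35 for C2-C3. The blind forecast that C2-C3 would be further along than C8-C1 at the transition state has the numbers leaning in its favour: they put C2-C3 ahead, though not by enough on every measure for a firm call. On the bonds being given up, the saddle point shows a bond order of 1.23 for C8-N7 at the transition state and a bond order of 1.56 for C1-C3. Where on the way from reactants to product does this point lie? The two forming bonds have made 29% of their change in bond order on average, and the transition state is early. Does the path pause anywhere? The path runs in one stage.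

Which partner gives electrons? Partner A has given up 0.06 e of charge at the transition state, and partner B has taken up 0.06 e of charge at the transition state.

Energies need a convention of their own: unless something else is named, barriers are counted from the separated molecules and given in electronic energy, in the gas phase, at ωB97M-V/def2-TZVP//B3LYP-D3(BJ)/def2-SVP. What does bending each partner into shape cost? The electronic distortion energy of partner A at B3LYP-D3(BJ)/def2-SVP in the gas phase, 8.9 kcal/mol, and that of partner B, 8.7 kcal/mol, are about the same. Set against that cost is an electronic interaction energy of -16.0 kcal/mol between the two distorted partners at the transition state at B3LYP-D3(BJ)/def2-SVP in the gas phase.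

How high is the climb, then? The calculation arrives at a barrier that comes to 4.8 kcal/mol in electronic energy above the separated molecules at ωB97M-V/def2-TZVP//B3LYP-D3(BJ)/def2-SVP in the gas phase. The blind forecast of 13.0 kcal/mol for the barrier in electronic energy above the separated molecules at ωB97M-V/def2-TZVP//B3LYP-D3(BJ)/def2-SVP in the gas phase proved 8.2 kcal/mol too high. Where does the step end? It ends with a -64.8 kcal/mol reaction energy in electronic energy between the separate, relaxed molecules of the two sides at ωB97M-V/def2-TZVP//B3LYP-D3(BJ)/def2-SVP in the gas phase.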